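`CC(=O)OC[C:1]1=[CH:5][C@H:7](C)[S:9](=O)(=O)[CH2:8]1>>CC(=O)OC[C:1](/[CH:5]=[CH:7]/C)=[CH2:8].O=[S:9]=O`

`C[C@@H:7]1[CH:5]=[C:1](c2cccc(F)c2)[CH2:8][S:9]1(=O)=O>>C/[CH:7]=[CH:5]/[C:1](c1cccc(F)c1)=[CH2:8].O=[S:9]=O`

The two reactions shown share their class: either one, taken from left to right as drawn, is a cheletropic loss of sulfur dioxide from a 3-sulfolene to a diene.

One change between the two structures: the group on C1. The acetoxymethyl member has an acetoxymethyl group there, the 3-fluorophenyl member a 3-fluorophenyl group.

Left-hand side of each reaction: one molecule, a five-membered ring of four carbons and one sulfur, and the sulfur carries two oxygens. Going round the ring: C1, C5, C7, S9, C8, then back to C1. C1 and C5 share the ring's double bond, and C7 bears a methyl group.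

Right-hand side of each: two molecules, an open-chain diene and sulfur dioxide. S9 and its two oxygens make up the sulfur dioxide. The diene chain reads C8, C1, C5, C7, then the methyl group.

Bonds: C7-S9 and C8-S9 both break, and the ring is gone. C7-C5 rises to a double bond, C1-C8 rises to a double bond, and C5-C1 drops to a single bond.

Where the changed group sits: directly on C1, on both sides of each reaction. C1 is itself an atom whose bonds change, through C1-C8 and C5-C1, and on the right-hand side it is an inner carbon of the diene. C1 has no bond to S9 on either side, and it is next to C8, which has. In the acetoxymethyl member a methylene carbon is the group's atom on C1, with the ester oxygen beyond it. In the 3-fluorophenyl member a ring carbon is the group's atom on C1, with the fluorine meta to it.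

Either member's reaction energy is a difference between the separate, relaxed molecules of the two sides: right-hand side less left-hand side; the reaction energies compared are electronic ones, from the single level B3LYP-D3(BJ)/def2-SVP; reactants and products keep their gas-phase structures, and the solvent model is applied to these in a single-point calculation; a difference of 1.0 kcal/mol or less is too close to call; above that, the lower reaction energy is the more negative or less positive one.

The reaction energies in the gas phase are 8.8 kcal/mol (the acetoxymethyl member) and 10.1 kcal/mol (the 3-fluorophenyl member); the difference comes to 1.3 kcal/mol, and the lower value belongs to the acetoxymethyl member.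

The acetoxymethyl member has a reaction energy of 12.1 kcal/mol in a conductor-like polarizable continuum model of acetonitrile, the 3-fluorophenyl member one of 14.1 kcal/mol, so that the acetoxymethyl member lies 2.0 kcal/mol lower.

The difference, the 3-fluorophenyl member's reaction energy less the acetoxymethyl member's, is itself a reaction energy: that of a formal exchange, the 3-fluorophenyl member's reaction run forwards and the acetoxymethyl member's run backwards.

The acetoxymethyl member's reaction energy shifts by +3.3 kcal/mol between the gas phase and the conductor-like model of acetonitrile; the 3-fluorophenyl member's shifts by +4.0 kcal/mol; the difference was +1.3 kcal/mol and becomes +2.0 kcal/mol: a change of 0.7 kcal/mol.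

In this class, where 365 pairs of 285 reactions are counted, one reaction energy shifts by 3.2 kcal/mol and a pair's difference by 0.5 kcal/mol (median sizes); in eight pairs out of ten the difference changes by 0.9 kcal/mol at most; 269 pairs can be ranked in the gas phase, and in the conductor-like model of acetonitrile the ranking is unchanged in 258, reversed in none and lost, as too close, in 11; this pair is part of that count.

For a pair of the class that was not counted, the difference in the conductor-like model of acetonitrile can be put equal to the one in the gas phase, a rule that is off by 0.9 kcal/mol or less eight times out of ten; of the 269 ranked pairs the ranking survives in 258; single reaction energies are shifted at least twice as much, 3.2 kcal/mol against 0.5 kcal/mol in the median; agreement between the two settings is counted; the accuracy of the continuum model is a separate matter.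

The rule, applied to this pair, misses by 0.7 kcal/mol, within the 0.9 kcal/mol allowed; and the acetoxymethyl member keeps the lower reaction energy from the gas phase to the conductor-like model of acetonitrile.

How often such an estimate holds was counted on some computed cases of the class; for further cases it may hold less often.

B3LYP-D3(BJ)/def2-SVP puts the gas-phase reaction energies too low: on the same geometries ωB97M-V/def2-TZVP gives +17.7 kcal/mol for the acetoxymethyl member and +18.0 kcal/mol for the 3-fluorophenyl member. By those values the two reaction energies are too close to rank. In acetonitrile, by the same solvent shifts as above, they become +21.0 kcal/mol for the acetoxymethyl member and +22.0 kcal/mol for the 3-fluorophenyl member, so there the two reaction energies are too close to rank.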